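`COC[C@H:8](C)[C:7](=O)[N:3]=[N+:1]=[N-:4]`

One group is changed, and it stands on C8: `COC[C@H:8](C)[C:7](=O)[N:3]=[N+:1]=[N-:4]` carries a methoxymethyl group there, `C[C@@H:8](Oc1ccccc1)[C:7](=O)[N:3]=[N+:1]=[N-:4]` a phenoxy group, and C8 keeps its methyl group and its hydrogen in both. Does that group sit near the action, or is it a bystander? The drawn step has to say: `COC[C@H:8](C)[C:7](=O)[N:3]=[N+:1]=[N-:4]>>COC[C@H:8](C)[N:3]=[C:7]=O.[N:1]#[N:4]` for the methoxymethyl member and `C[C@@H:8](Oc1ccccc1)[C:7](=O)[N:3]=[N+:1]=[N-:4]>>C[C@@H:8](Oc1ccccc1)[N:3]=[C:7]=O.[N:1]#[N:4]` for the phenoxy member. C8-N3 forms, C8-C7 breaks, and N3-N1 breaks, while C7-N3 rises to a double bond, N1-N4 rises to a triple bond, and N1 leaves with N4 as dinitrogen. The varied group therefore rides on an atom that gains one bond and loses another. What has to be known, then? Does the change touch the barrier at all, and what happens at each bond?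

No energy means anything until its terms are fixed: energies are given in electronic energy at ωB97M-V/def2-TZVP//B3LYP-D3(BJ)/def2-SVP in the gas phase, unless something else is named, and a barrier is counted from the reactant at its lowest located minimum. Now the barrier itself. In the calculation, going from the methoxymethyl member to the phenoxy member raises the barrier in electronic energy above the reactant at its lowest located minimum at ωB97M-V/def2-TZVP//B3LYP-D3(BJ)/def2-SVP in the gas phase by 1.1 kcal/mol, from 27.9 kcal/mol to 29.0 kcal/mol.

Talk of bonds and atoms needs a definition too: by bond order is meant the Wiberg bond order in the IAO basis, by charge the IAO charge, at B3LYP-D3(BJ)/def2-SVP. The group stands on C8. The bond to ask about next is the new one, C8-N3. How long is it at each saddle point? C8-N3 at the transition state of the methoxymethyl member, 2.20 Å, is shorter than that bond at the transition state of the phenoxy member, 2.25 Å. And the bond that C8 is losing? C8-C7 at the transition state of the phenoxy member, 1.64 Å, is longer than that bond at the transition state of the methoxymethyl member, 1.60 Å. That leaves N3-N1, the bond whose loss frees dinitrogen. N3-N1 at the transition state of the methoxymethyl member, 1.80 Å, is longer than that bond at the transition state of the phenoxy member, 1.75 Å.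

Length is one thing; how far has each bond come within its own member? At the transition state of the methoxymethyl member, N3-N1 is further along than C8-N3, and N3-N1 is further along than C8-C7 at the transition state of the methoxymethyl member. For the other member, N3-N1 is further along than C8-N3 at the transition state of the phenoxy member, and at the transition state of the phenoxy member, N3-N1 is further along than C8-C7. Where on the path does each saddle point stand? The transition state is early in both members.

A sceptic also asks about charge, beginning with the atom that carries the group. The charge on C8 at the transition state of the phenoxy member, 0.10 e, is more positive than that at the transition state of the methoxymethyl member, -0.11 e. What about N3, the other end of the new bond? The charge on N3 at the transition state of the methoxymethyl member, -0.25 e, is more positive than that at the transition state of the phenoxy member, -0.28 e. And C7 and N1? The two members are about the same in the charge on C7 and the charge on N1, all at the transition state.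

Where does the step end? The reaction energy in electronic energy between the separate, relaxed molecules of the two sides at ωB97M-V/def2-TZVP//B3LYP-D3(BJ)/def2-SVP in the gas phase for the phenoxy member, -58.0 kcal/mol, is lower than that for the methoxymethyl member, -55.1 kcal/mol. One check remains: what do the two barriers look like at the level used for the geometries? The barrier in electronic energy above the reactant at its lowest located minimum at B3LYP-D3(BJ)/def2-SVP in the gas phase for the methoxymethyl member, 35.7 kcal/mol, and that for the phenoxy member, 35.0 kcal/mol, are about the same.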